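The question is which bonds change in the step `COc1ccc([C:5]2=[CH:1][C@H:2](C)[N:6]=[N:9][CH2:8]2)cc1>>COc1ccc([C:5](/[CH:1]=[CH:2]/C)=[CH2:8])cc1.[N:6]#[N:9]`, what barrier the step has, and what to allow for on a next step of its class.

The reactant `COc1ccc([C:5]2=[CH:1][C@H:2](C)[N:6]=[N:9][CH2:8]2)cc1` is a six-membered ring of four carbons and two nitrogens, read in order C5, C1, C2, N6, N9, C8. C5 bears a para-methoxyphenyl group and is doubly bonded to C1, which bears one hydrogen. C2 is a stereocentre: it bears a methyl group and one hydrogen, and it joins C1 to N6. C8 is a methylene carbon between C5 and N9. N6 and N9 bear no substituent and are joined by a double bond.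

The step drawn here, read from left to right, is a retro-Diels-Alder loss of dinitrogen from a 3,6-dihydropyridazine to a diene.

Two bonds break, both between carbon and nitrogen: C2-N6 and C8-N9. No bond forms between atoms that were apart in the reactant. With both of them gone the ring is open, and N9-N6 rises to a triple bond in `N#N`, which leaves as a separate molecule. The four carbons C8, C5, C1 and C2 remain a chain in `[CH2:8]=[C:5](/[CH:1]=[CH:2]/C)c1ccc(OC)cc1`. In it C5-C8 rises to a double bond, C2-C1 rises to a double bond, drawn E, and C1-C5 drops to a single bond. C8 is now a terminal methylene carbon, C5 keeps its aryl group, C2 keeps its methyl group, and the stereocentre at C2 is gone. No hydrogen changes its carbon, and the methoxy group takes no part in the bonds that change.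

Geometries from B3LYP-D3(BJ)/def2-SVP; on them electronic energies in the gas phase, barriers from the reactant at its lowest located minimum. This step's barrier reads 9.5 kcal/mol at B3LYP/def2-SVP and 9.5 kcal/mol at B3LYP-D3(BJ)/def2-SVP, a move by 0.0 kcal/mol. Eight of ten of the 326 steps of its class computed alike show a move between -0.8 kcal/mol and +0.4 kcal/mol, with a median of -0.2 kcal/mol: this step lies inside that span. Between B3LYP/def2-SVP and B3LYP-D3(BJ)/def2-SVP the class's median move is small, -0.2 kcal/mol: on a next step of this class computed alike it is the allowance that counts: 0.6 kcal/mol around the barrier at B3LYP/def2-SVP with the median added, as in eight of ten or more of these steps. On this step itself 9.5 kcal/mol with the median added gives 9.3 kcal/mol, 0.2 kcal/mol from the 9.5 kcal/mol at B3LYP-D3(BJ)/def2-SVP: within that allowance.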